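Read the groups off the drawing: `C/[N:3]=[N+:9](\C)[N-:1]C(=O)C(F)(F)F.COC[C:4]#[CH:8]>>COC[C:4]1=[CH:8][N:1](C(=O)C(F)(F)F)[N:9](C)[N:3]1C`. As drawn, from left to right, this step is a 1,3-dipolar cycloaddition of an azimine to an alkyne. Take the chain of three nitrogens in the left-hand molecule, where you have N3, N9 and N1 in a row. N3 carries a methyl group and is joined to N9 by a double bond. N9, the middle atom, carries the other methyl group and the formal positive charge. N1 carries the formal negative charge and a trifluoroacetyl group, bonded through its carbonyl carbon. What stands on the other partner? It is a terminal alkyne: C8 bears a hydrogen, C4 bears a methoxymethyl group, and a triple bond joins the two. The ether oxygen is attached to the methylene carbon on C4, one atom away from the reacting carbon.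

Which ends meet which? The labels tell you that two bonds form, N3-C4 and N1-C8. This pairs the end of the chain that carries a methyl group with the substituted alkyne carbon, and the end that carries the trifluoroacetyl group with the carbon that bears the hydrogen. What becomes of the bonds already there? N3-N9 drops to a single bond, and C4-C8, a triple bond in the alkyne, is a double bond in the product.

The product is a ring of five atoms, N1, N9, N3, C4 and C8, with its double bond between the two carbons. N3 now bears its methyl group and C4, while N1 bears its trifluoroacetyl group and C8. Is any formal charge left? No, the product is drawn with none. Geometries from B3LYP-D3(BJ)/def2-SVP; on them electronic energies in the gas phase, barriers from the separated molecules. Between B3LYP-D3(BJ)/def2-SVP and B3LYP-D3(BJ)/def2-TZVP this step's barrier moves by +6.6 kcal/mol: from 4.3 kcal/mol to 10.9 kcal/mol. The class's own record, 255 steps computed alike: a median move of +5.2 kcal/mol, eight of ten from +3.7 kcal/mol to +6.3 kcal/mol: this step lies over the upper end of that span. In eight of ten or more of these steps the class's median, added to the barrier at B3LYP-D3(BJ)/def2-SVP, gave the barrier at B3LYP-D3(BJ)/def2-TZVP to within 1.5 kcal/mol: on a next step of the class computed alike allow for that much. Tried on this step: 9.5 kcal/mol expected, 10.9 kcal/mol found at B3LYP-D3(BJ)/def2-TZVP: off by 1.4 kcal/mol, inside the allowance.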